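`[Pd:5]<-1([c:2]2cc(c(O)c([C@@H]3CC(=NN3C(=O)C)c3ccc(F)cc3)c2)Cl)(<-[P:3](C)(C)C)([Br:1])<-[CH2:4]=[CH2:6]1`

The organic partner is an aryl ring sitting on Pd5 through C2, and the whole step looks like this: `[Pd:5]<-1([c:2]2cc(c(O)c([C@@H]3CC(=NN3C(=O)C)c3ccc(F)cc3)c2)Cl)(<-[P:3](C)(C)C)([Br:1])<-[CH2:4]=[CH2:6]1>>[Pd:5]<-1<-2([CH2:6][CH2:4][c:2]32cc(Cl)c(O)c([cH]31)[C@@H]1CC(c2ccc(cc2)F)=NN1C(C)=O)([Br:1])<-[P:3](C)(C)C`. Going round that ring from C2, I find an unsubstituted carbon, a carbon with chlorine, a carbon with a hydroxy group, a carbon with a pyrazoline ring, and one further unsubstituted carbon before returning to C2. The pyrazoline is attached through its stereocentre, has an acetyl group on the adjacent nitrogen, and carries a fluorophenyl group on the carbon at the other end of its carbon-nitrogen double bond. The neural network potential OrbMol v2 provided both geometries and energies. Pd5 also holds an ethene, whose carbons are C4 and C6. The ligands on Pd5 at the start include trimethylphosphine and bromide. Arrows mark atoms through which ligands lend electrons to the metal, and neighbouring carbons with arrows are held side-on as one unit. The drawing shows an insertion of an alkene into a bond between palladium and an aryl carbon. As drawn, C2-C4 forms, Pd5-C4 breaks, C6-C4 drops from a double to a single bond, Pd5-C6 turns from an arrow into a single bond and Pd5-C2 loosens.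

The drawing leaves me with a list of things to check. Which groups stand across the metal from each other, and were other arrangements computed? At the start C2 stands across Pd5 from Br1, at the end C6 from P3, and no rearranged form was examined. Where does the alkene lie before anything happens? At the start the alkene already lies in the plane of the other ligands, and the cost of turning it from an upright form is not counted. What becomes of the aryl ring after it has moved? At the end the ring that moved is held side-on by Pd5, through C2 and a neighbouring carbon, drawn as two arrows.

Now for the shape at the three points. How far must C2 and C4 travel to meet? C2-C4 goes from 2.73 Å through 1.95 Å at the top of the barrier to 1.52 Å. Does C2 stay tight on the metal on the way up? Pd5-C2 runs from 2.02 Å in the starting form to 2.12 Å at the top of the barrier. Does C4 let go of Pd5 early or late? In the starting form Pd5-C4 is 2.36 Å, at the top of the barrier 2.36 Å, in the final form 2.66 Å. What happens to the alkene bond itself? C6-C4 runs from 1.35 Å through 1.42 Å at the top of the barrier to 1.52 Å. How firmly does C6 end up on the metal? Pd5-C6 is 2.09 Å at the top of the barrier and 2.03 Å in the final form. And what are the phosphine and the bromide doing during all this? In the starting form Pd5-P3 is 2.27 Å, at the top of the barrier 2.33 Å, in the final form 2.42 Å, and Pd5-Br1 measures 2.47 Å at the top of the barrier, against 2.54 Å in the starting form and 2.44 Å in the final form. Does the angle between those ligands move much? The angle P3-Pd5-Br1 is 87° in the starting form, 88° at the top of the barrier and 90° in the final form.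

OrbMol v2 was fitted to ωB97M-V/def2-TZVPD; a small network trained at that level on similar steps corrected the electronic energies. With the geometry done, on to the energies. Energies are gas-phase electronic energy, counted from the first minimum. The path from the starting form passes over a saddle point 16.5 kcal/mol above the start. The barrier comes from a single initial conformer. Counted from the start, the final form is 6.9 kcal/mol lower.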